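How high is the barrier when the amide in each of these compounds turns about its carbon-nitrogen bond? I have been looking at a pair of drawings with that in mind. The first, case A, is `C1C[CH:3](CCC1)[C:1](=[O:4])[N:2]([C@H:6](CCN1CCCC1)C)[CH2:5][c:7]1cc2ccccc2n(c1=O)C`. The second, case B, is `c1cc(sc1)[CH2:12][N:8]([C:13](=[O:9])[c:10]1cnc(cc1)O)[CH2:11]c1occc1`. Each shows a rotation about the bond from carbon to nitrogen in a tertiary amide. At the moving part the pair look alike at first glance: a carbonyl carbon, its oxygen, and a nitrogen holding both of its other bonds to carbon. A neural network potential named OrbMol v2 gave the geometries and energies. Start at the carbonyl end. In case A, C1 holds O4 and C3, a saturated carbon of a cyclohexane ring; in case B, C13 holds O9 and C10, an aromatic carbon of a pyridine ring that also carries a hydroxyl group. The nitrogen end needs its own reading. N2 of case A holds C5, a methylene leading to C7 of a methylated quinolinone, and C6, a branched carbon bearing a methyl group and a chain that ends at a pyrrolidine nitrogen. N8 of case B holds a pair of methylenes, C11 leading to a furan ring and C12 leading to a thiophene ring. The molecules differ in more than the groups beside the axis. Use the carbonyl oxygen as the marker for each turn, and note which nitrogen group sits on its side. C5 and C6 of case A trade places: C5 is on the side of O4 before the turn, C6 after the turn. A turn about C5-C7 of case A comes with the motion, and C1-C3 of case A turns as well on the way. At the saddle point C1-N2 of case A comes to 1.43 Å; it is 1.37 Å before the turn and 1.37 Å after the turn. Case B runs through the same steps with its own labels. The side of O9 of case B is held by C11 before the turn and by C12 after the turn. A turn about C13-C10 of case B comes with the motion. Before the turn C13-N8 of case B is 1.37 Å, at the saddle point 1.43 Å, after the turn 1.37 Å. The potential imitates ωB97M-V/def2-TZVPD. Now for the climb in each drawing. Values are gas-phase electronic energy, counted from the first minimum. The calculation yields a climb of 26.7 kcal/mol to the saddle point for case A and a saddle point 15.8 kcal/mol above the start for case B. A single starting conformer stands behind each barrier. Counted from the start, the final form of case A is 7.9 kcal/mol higher, and the second minimum of case B sits 1.4 kcal/mol above the first. Each molecule has a single computed saddle point here, and others may exist. Set side by side, the pair of climbs answer the question I began with. Case A has the higher barrier, 10.9 kcal/mol above that of case B.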